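What happens to the atoms in `C[B:1](C)[CH2:6][C:2](c1ccco1)=[O:9]>>C[B:1](C)[O:9][C:2](c1ccco1)=[CH2:6]`, and what barrier does the calculation give for it?

The bond to be made is B1-O9, and the bond to be broken is B1-C6. The step drawn here, read from left to right, is a 1,3-shift of boron from carbon to oxygen in an alpha-boryl ketone.

Take the reactant group by group. B1 carries two methyl groups and C6, which gives it three carbon neighbours. C6 is a methylene carbon: it bears two hydrogens and stands between B1 and the carbonyl carbon C2. C2 bears three groups: C6, O9 through a double bond, and a furan ring. That ring is five-membered, with four carbons and one oxygen, and C2 is attached to the ring carbon next to the ring oxygen. O9 is bonded to C2 alone. Read along the chain, the reacting atoms run B1, C6, C2, O9, so boron and the carbonyl oxygen stand at the two ends of a four-atom chain, with no bond between them in the reactant. Both molecules are neutral as drawn, and neither has a formal charge on any atom. The furan ring and both methyl groups appear on both sides of the drawing, and none of their bonds changes.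

In the product, B1 bears O9 and its two methyl groups. C6-C2 rises to a double bond, and C2-O9 drops to a single bond. C6 is now a methylene end with no boron on it, and O9 links C2 to B1.

Barriers from the reactant at its lowest located minimum, in electronic energy, in the gas phase, on geometries optimised at B3LYP-D3(BJ)/def2-SVP. The barrier of this step: 8.9 kcal/mol at M06-2X/def2-TZVP; 9.7 kcal/mol at ωB97M-V/def2-TZVP; the move, +0.8 kcal/mol. That move has a median of +0.5 kcal/mol in its class (41 steps computed alike) and runs from +0.1 kcal/mol to +1.0 kcal/mol in eight of ten: this step lies inside that span. A small median move, +0.5 kcal/mol: what counts on a next step of this class computed alike is the allowance, 0.5 kcal/mol around the barrier at M06-2X/def2-TZVP with the median added: it held in eight of ten or more of these steps. On this step itself 8.9 kcal/mol with the median added gives 9.4 kcal/mol, 0.3 kcal/mol from the 9.7 kcal/mol at ωB97M-V/def2-TZVP: within that allowance; with nothing added the two barriers lie 0.8 kcal/mol apart; this step is itself among the 41 steps counted.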